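The ring of atoms in which the bonds change at the saddle point of `N#CC[N:7]=[N+:4]=[N-:5].c1ccc(CC[C:2]#[CH:8])cc1>>N#CC[n:7]1[n:4][n:5][c:2](CCc2ccccc2)[cH:8]1` has five members: N7, N4 and N5 of the azide chain, C2 and C8 of the alkyne. As drawn, from left to right, this step is a 1,3-dipolar cycloaddition of an azide to an alkyne.

The azide `N#CC[N:7]=[N+:4]=[N-:5]` carries a methylene group with a cyano group on N7; as drawn, N4 bears the positive formal charge and N5 the negative one. The alkyne `[CH:8]#[C:2]CCc1ccccc1` has a hydrogen on C8, while C2 bears a two-carbon chain that ends in a phenyl ring. N7 and N5 are the ends of the azide chain, and C8 and C2 are the ends of the triple bond, so a ring closes when end meets end. Two bonds form: N7-C8 and N5-C2. N7-N4, N4-N5 and C8-C2 remain as links of the ring drawn in the product, where the hydrogen-bearing C8 stands next to N7 and the chain-bearing C2 stands next to N5.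

The saddle point and the minima on both sides were optimised at B3LYP-D3(BJ)/def2-SVP, and each other level named here is a single point on those geometries. How high is the barrier to this ring closure? How far does that number differ from level to level? The level is B3LYP-D3(BJ)/def2-SVP in the gas phase, the energies are given in electronic energy and a barrier is counted from the separated molecules, unless something else is named.

The first single point shares its basis set with the geometry's own level, and in electronic energy in the gas phase, the change from B3LYP-D3(BJ)/def2-SVP to B3LYP/def2-SVP//B3LYP-D3(BJ)/def2-SVP raises the barrier, counted from the separated molecules, by 8.9 kcal/mol. A change of both functional and basis set comes next: in electronic energy in the gas phase, the change from B3LYP-D3(BJ)/def2-SVP to M06-2X/6-31G(d)//B3LYP-D3(BJ)/def2-SVP raises the barrier, counted from the separated molecules, by 4.3 kcal/mol. The remaining two levels have one basis set in common. For the first of them, in electronic energy in the gas phase, the change from B3LYP-D3(BJ)/def2-SVP to ωB97M-V/def2-TZVP//B3LYP-D3(BJ)/def2-SVP raises the barrier, counted from the separated molecules, by 6.5 kcal/mol. For the second, in electronic energy in the gas phase, the change from B3LYP-D3(BJ)/def2-SVP to ωB97X-D/def2-TZVP//B3LYP-D3(BJ)/def2-SVP raises the barrier, counted from the separated molecules, by 9.3 kcal/mol.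

What heights do these shifts start from and arrive at? The starting point is an 11.0 kcal/mol barrier at B3LYP-D3(BJ)/def2-SVP in the gas phase, in electronic energy, above the separated molecules. The first single point gives a 19.9 kcal/mol barrier at B3LYP/def2-SVP//B3LYP-D3(BJ)/def2-SVP in the gas phase, in electronic energy, above the separated molecules. Next in the same order stands a 15.3 kcal/mol barrier at M06-2X/6-31G(d)//B3LYP-D3(BJ)/def2-SVP in the gas phase, in electronic energy, above the separated molecules. The pair with the common basis set then has a 17.5 kcal/mol barrier at ωB97M-V/def2-TZVP//B3LYP-D3(BJ)/def2-SVP in the gas phase, in electronic energy, above the separated molecules, and beside it stands a 20.3 kcal/mol barrier at ωB97X-D/def2-TZVP//B3LYP-D3(BJ)/def2-SVP in the gas phase, in electronic energy, above the separated molecules.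

Now the whole step, from the two reactants to the product `N#CCn1cc(CCc2ccccc2)nn1`. On the minima as optimised, the calculation has a -77.0 kcal/mol reaction energy at B3LYP-D3(BJ)/def2-SVP in the gas phase, in electronic energy, between the separate, relaxed molecules of the two sides. The first single point on those minima yields a -68.5 kcal/mol reaction energy at B3LYP/def2-SVP//B3LYP-D3(BJ)/def2-SVP in the gas phase, in electronic energy, between the separate, relaxed molecules of the two sides. The next entry in the series is a -81.0 kcal/mol reaction energy at M06-2X/6-31G(d)//B3LYP-D3(BJ)/def2-SVP in the gas phase, in electronic energy, between the separate, relaxed molecules of the two sides. The pair with the common basis set has a -75.9 kcal/mol reaction energy at ωB97M-V/def2-TZVP//B3LYP-D3(BJ)/def2-SVP in the gas phase, in electronic energy, between the separate, relaxed molecules of the two sides, and beside it stands a -74.9 kcal/mol reaction energy at ωB97X-D/def2-TZVP//B3LYP-D3(BJ)/def2-SVP in the gas phase, in electronic energy, between the separate, relaxed molecules of the two sides.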